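Which bonds have to be made and broken in `C1C[C:6]([CH3:10])=[C:8]([N-:4][N+:3]#[C:9]C2CC2)C1>>C1C[C:6](=[CH2:10])/[C:8](=[N:4]\[N:3]=[CH:9]\C2CC2)C1`?

As drawn, from left to right, this step is a [1,6] shift of hydrogen from a methyl group, cis to the dipole on the far carbon of the vinyl group, to the nitrile carbon of an N-vinyl nitrile imine, giving an azine.

This shift is one of two rival steps of this nitrile imine, and this calculation does not show it to beat the other, ring closure to a 4H-pyrazole.

One bond forms and one breaks. H10-C9 forms and H10-C10 breaks, and H10 passes from C10 to C9.

What is the reactant? It has a five-membered carbon ring with a double bond between the ring atoms C6 and C8. C6 bears the methyl group, whose carbon is C10, and C10 carries three hydrogens, H10 among them. C8 bears N4, which has the formal negative charge. N4 is joined to N3, which has the formal positive charge. N3 is triply bonded to C9, the nitrile carbon, which holds a cyclopropyl group and no hydrogen.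

What is the product? C10-C6 rises to a double bond, which makes C10 a methylene end on the ring. C6-C8 drops to a single bond, and C8-N4 rises to a double bond. N3-C9 is drawn double, and C9 holds the former H10 and the cyclopropyl group. The product carries no formal charge.

The geometries are those optimised in the gas phase, and a solvent model enters by single-point energies on them; the barriers told here are electronic energies, all at B3LYP-D3(BJ)/def2-SVP; the zero of every barrier is the reactant at its lowest located minimum.

For this step the calculation gives a barrier of 25.6 kcal/mol in the gas phase and of 25.2 kcal/mol in a conductor-like polarizable continuum model of toluene; the shift with the change of medium is -0.4 kcal/mol.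

Looking at all 99 counted steps of this class, the median of the shifts is -0.3 kcal/mol, and -0.5 kcal/mol to -0.1 kcal/mol is the span of eight in ten; this step belongs to those counted and lies within that span.

When a further step of the class is taken up, take 0.3 kcal/mol off its barrier in the gas phase to estimate the one in the conductor-like model of toluene; the margin on that is 0.2 kcal/mol, the farthest that the span runs from its median; no error of a continuum model is in that margin, only the spread of the shift; at 0.2 kcal/mol the margin is over half of the median's 0.3 kcal/mol: the rule says which way the barrier shifts rather than how far.

Worked through for this step, 25.6 kcal/mol less 0.3 kcal/mol equals 25.3 kcal/mol, beside 25.2 kcal/mol computed in the conductor-like model of toluene; the gap, 0.1 kcal/mol, lies inside the margin; the barrier in the gas phase, left as it is, lies 0.4 kcal/mol from the value computed in the conductor-like model of toluene.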